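Which bonds have to be made and broken in `CC(C)(C)[S@@:8](=[O:6])[S:7][CH2:5]C1OCCO1>>CC(C)(C)[S:8][OH:6].C1COC([CH:5]=[S:7])O1`?

As drawn, from left to right, this step is a syn elimination of a thiosulfinate over five centres, giving a thiocarbonyl compound and a sulfenic acid.

H5-O6 forms, while H5-C5 and S7-S8 break. In the same step, C5-S7 rises to a double bond and S8-O6 drops to a single bond. The sulfenic acid `CC(C)(C)[S:8][OH:6]` now has the former H5 on O6, and S8 bears O6 and the tert-butyl group. The thiocarbonyl compound `[S:7]=[CH:5]C1OCCO1` has S7 doubly bonded to C5, which bears one hydrogen and the ring.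

What sits at the reacting atoms of the reactant `CC(C)(C)[S@@:8](=[O:6])[S:7][CH2:5]C1OCCO1`? S8 is a stereocentre as drawn and bears the tert-butyl group, the doubly bonded O6, and S7. S7 links S8 to C5. C5 is a methylene carbon: it bears H5, a second hydrogen, and a saturated five-membered ring, joined through the ring carbon that stands between the two ring oxygens.

Which atoms close the ring of the saddle point? There H5, C5, S7, S8 and O6 form a ring of five atoms.

On geometries from B3LYP-D3(BJ)/def2-SVP throughout: electronic energies in the gas phase, with barriers from the reactant at its lowest located minimum.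

Between B3LYP/def2-SVP and B3LYP-D3(BJ)/def2-SVP this step's barrier moves by +2.5 kcal/mol: from 17.5 kcal/mol to 20.0 kcal/mol.

The class's own record, 96 steps computed alike: a median move of +0.7 kcal/mol, eight of ten from +0.1 kcal/mol to +1.9 kcal/mol: this step lies over the upper end of that span.

The allowance is larger than the size of the class's median move, +0.7 kcal/mol, and carries more weight; for a next step computed alike expect the barrier at B3LYP-D3(BJ)/def2-SVP within 1.2 kcal/mol of its barrier at B3LYP/def2-SVP plus the class's median: in eight of ten cases or more a counted step stayed within the allowance.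

Left as it stands, this step's 17.5 kcal/mol at B3LYP/def2-SVP lies 2.5 kcal/mol from its barrier at B3LYP-D3(BJ)/def2-SVP; counting the median in, the sum is 18.2 kcal/mol, the distance 1.8 kcal/mol: outside the allowance.

This step is one of the 96 steps counted. B3LYP-D3(BJ)/def2-SVP puts this step's barrier too low: on the same geometries ωB97M-V/def2-TZVP gives 28.4 kcal/mol.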